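I start with the step as drawn: `C/[N+:3]([O-:4])=[CH:9]/C1CC1.C[C:5](C)=[CH:6][N+](=O)[O-]>>C[N:3]1[O:4][C:5](C)(C)[C@@H:6]([N+](=O)[O-])[C@H:9]1C1CC1`. C9 carries a cyclopropyl group and one hydrogen. It is double-bonded to N3, and N3 also holds a methyl group and O4. In the other molecule C6 carries a nitro group and one hydrogen, while C5 carries two methyl groups. The step drawn here, read from left to right, is a 1,3-dipolar cycloaddition of a nitrone to an alkene. Two bonds form, C9-C6 and O4-C5. C9-N3 drops to a single bond, and so does C6-C5. The product is a five-membered ring. The path I follow runs through the exo transition state.

Now I ask how hard this should be. The forecaster reasoned that the nitro group on C6 would polarise the double bond and that C9-C6 would run ahead of O4-C5. Such an uneven approach should put the barrier under that of a plain alkene. The two methyl groups on C5 should hinder the arriving oxygen. The cyclopropyl group on C9 should add to that hindrance. The forecaster judged the barrier from the balance of these effects.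

The reaction energy comes up next in the same way. The forecaster reasoned that two new sigma bonds should outweigh the lost pi bonds and make the step exothermic. The two methyl groups and the cyclopropyl group should take back part of that release. The forecaster thought the new ring would cost something too.

Time to commit to a height. The level is ωB97M-V/def2-TZVP//B3LYP-D3(BJ)/def2-SVP in the gas phase, the energies are given in electronic energy and a barrier is counted from the separated molecules, unless something else is named. The calculation gives a barrier of 8.3 kcal/mol above the separated molecules, in electronic energy at ωB97M-V/def2-TZVP//B3LYP-D3(BJ)/def2-SVP in the gas phase. The blind forecast of 13.0 kcal/mol for the barrier in electronic energy above the separated molecules at ωB97M-V/def2-TZVP//B3LYP-D3(BJ)/def2-SVP in the gas phase proved 4.7 kcal/mol too high.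

That number depends on where I start counting. The two partners can start apart, or they can start as a complex. The second choice brings me to a barrier of 19.2 kcal/mol above the complex of the two partners, in electronic energy at ωB97M-V/def2-TZVP//B3LYP-D3(BJ)/def2-SVP in the gas phase. I check the distance between the two zeros at the geometry's own level. Counted from the complex of the two partners the barrier in electronic energy at B3LYP-D3(BJ)/def2-SVP in the gas phase is 14.1 kcal/mol higher than counted from the separated molecules. One caution: in a basis of this size each partner borrows the other's basis functions once the two are close, which lowers the complex and the transition state by a few kcal/mol against the separated molecules (basis-set superposition).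

Next I keep the geometries and swap the level. The barrier in electronic energy above the separated molecules in the gas phase, always with the saddle point and the minima on both sides as optimised at B3LYP-D3(BJ)/def2-SVP, comes to 3.4 kcal/mol at B3LYP-D3(BJ)/def2-SVP, 15.5 kcal/mol at B3LYP/6-31G(d), 10.8 kcal/mol at B3LYP-D3(BJ)/def2-TZVP, 9.2 kcal/mol at ωB97X-D/6-311+G(d,p) and 8.3 kcal/mol at ωB97M-V/def2-TZVP. I take each shift in turn. From B3LYP-D3(BJ)/def2-SVP to B3LYP/6-31G(d)//B3LYP-D3(BJ)/def2-SVP the barrier, counted from the separated molecules, rises by 12.1 kcal/mol; both barriers are in electronic energy in the gas phase. Then the triple-zeta basis. From B3LYP-D3(BJ)/def2-SVP to B3LYP-D3(BJ)/def2-TZVP//B3LYP-D3(BJ)/def2-SVP the barrier, counted from the separated molecules, rises by 7.4 kcal/mol; both barriers are in electronic energy in the gas phase. Then the range-separated functional. From B3LYP-D3(BJ)/def2-SVP to ωB97X-D/6-311+G(d,p)//B3LYP-D3(BJ)/def2-SVP the barrier, counted from the separated molecules, rises by 5.8 kcal/mol; both barriers are in electronic energy in the gas phase.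

The solvent shifts come last. I begin with one solvent and both models. At B3LYP-D3(BJ)/def2-SVP, in electronic energy, a conductor-like polarizable continuum model of acetonitrile in place of the gas phase raises the barrier, counted from the separated molecules, by 3.6 kcal/mol, and at B3LYP-D3(BJ)/def2-SVP, in electronic energy, the SMD (solvation model based on density) continuum model of acetonitrile in place of the gas phase raises the barrier, counted from the separated molecules, by 3.5 kcal/mol. Now the other solvent. At B3LYP-D3(BJ)/def2-SVP, in electronic energy, a conductor-like polarizable continuum model of toluene in place of the gas phase raises the barrier, counted from the separated molecules, by 1.9 kcal/mol, and at B3LYP-D3(BJ)/def2-SVP, in electronic energy, the SMD (solvation model based on density) continuum model of toluene in place of the gas phase raises the barrier, counted from the separated molecules, by 3.1 kcal/mol.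

Where does the step lead? I begin with a reaction energy that comes to -10.3 kcal/mol between the minima at the two ends of the path, in electronic energy at B3LYP-D3(BJ)/def2-SVP in the gas phase. I then have a reaction energy that comes to -18.2 kcal/mol between the minima at the two ends of the path, in electronic energy at ωB97M-V/def2-TZVP//B3LYP-D3(BJ)/def2-SVP in the gas phase. The step ends at a reaction energy that comes to -35.2 kcal/mol between the separate, relaxed molecules of the two sides, in electronic energy at ωB97M-V/def2-TZVP//B3LYP-D3(BJ)/def2-SVP in the gas phase. The blind forecast of -26.0 kcal/mol for the reaction energy in electronic energy between the separate, relaxed molecules of the two sides at ωB97M-V/def2-TZVP//B3LYP-D3(BJ)/def2-SVP in the gas phase proved 9.2 kcal/mol too high.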